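`C[C:5]#[N+:4][CH2-:3].CCS[CH:9]=[CH2:6]`

Two bonds have to be made here, and neither partner loses a bond outright. C5-C6 forms between the methyl-bearing carbon of the nitrogen compound and the unsubstituted end of the vinyl group, and C3-C9 forms between the methylene end of the nitrogen compound and the sulfur-bearing vinyl carbon. C6-C9, the double bond of the vinyl group, drops to a single bond in the same step. The whole change is drawn as `C[C:5]#[N+:4][CH2-:3].CCS[CH:9]=[CH2:6]>>CCS[C@@H:9]1[CH2:3][N:4]=[C:5](C)[CH2:6]1`.

Take the partners one at a time. The first is `C[C:5]#[N+:4][CH2-:3]`, a small, charged-looking but overall neutral molecule. C3 is a methylene end with a formal negative charge and two hydrogens. N4 is the middle atom, with a formal positive charge, and it is drawn with a triple bond to C5. C5 carries a methyl group. The second partner is ethyl vinyl sulfide, `CCS[CH:9]=[CH2:6]`. C6 is a methylene end with two hydrogens and no other substituent. C9 carries one hydrogen and the sulfur atom, and the sulfur carries the ethyl group.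

The product is `CCS[C@@H:9]1[CH2:3][N:4]=[C:5](C)[CH2:6]1`. It is a five-membered ring of four carbons and one nitrogen. Walking round it from C9, the path runs through C3, N4, C5 and C6 and back to C9. The formal charges on C3 and N4 are gone, and N4 is drawn with a double bond to C5. The methyl group stays on C5, next to the ring nitrogen. The ethylsulfanyl group stays on C9, which is now a ring carbon with one hydrogen and a drawn stereocentre. C3 and C6 end up as the two ring methylene groups, on either side of that arrangement.

A card of this reaction's class is counted over 30 reactions that we have computed ourselves, each with a path that joins its two ends; each is, as drawn, a 1,3-dipolar cycloaddition of a nitrile ylide to an alkene; all of them are computed here along the path that bonds the substituted carbon of the alkene to the ylide carbon of the dipole, and pair a nitrile ylide with a 1,1-disubstituted alkene or a monosubstituted alkene. At ωB97M-V/def2-TZVP//B3LYP-D3(BJ)/def2-SVP in the gas phase, all energies are electronic; a barrier counts from the separated molecules. On the card the middle eight tenths of the barriers run from -1.1 kcal/mol to 11.5 kcal/mol, around a median of 5.5 kcal/mol. As an estimate for a member left out, the median of the others has a mean absolute error of 4.8 kcal/mol; for 17% of the members it lies within two kcal/mol. For this reaction the estimate, the median of the other members, is 6.0 kcal/mol. The barrier from the calculation itself is 4.6 kcal/mol. This barrier lies inside the span in which eight of ten of the card's barriers lie. The estimate missed by 1.4 kcal/mol, too high; that is smaller than the card's mean error of 4.8 kcal/mol. At the saddle point, C5-C6 measures 2.30 Å to 2.39 Å in eight of ten of the card's reactions, 2.34 Å by the card's estimate and 2.37 Å in the calculation; C3-C9 measures 2.47 Å to 2.79 Å in eight of ten of the card's reactions, 2.57 Å by the card's estimate and 2.59 Å in the calculation. The saddle point is early, judged by how far the bond changes have come.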